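In `COC(=O)[c:7]1c(=O)o[cH:4][cH:3][cH:6]1.C=CC[CH:1]=[CH2:9]>>C=CC[C@@H:1]1[C@@:7]2(C(=O)OC)C(=O)O[C@H:4]([CH:3]=[CH:6]2)[CH2:9]1` two bonds have to be made, C7-C1 and C4-C9, and none has to be broken outright. As drawn, from left to right, this step is a Diels-Alder reaction of a 2-pyrone with an alkene. The pyrone is a six-membered ring of five carbons and one oxygen. C7 bears the methyl ester group and is joined to the ring carbonyl carbon, which is joined to the ring oxygen, and that oxygen is joined to C4. C4, C3 and C6 each carry one hydrogen, and C6 closes the ring back to C7. The four carbons C7, C6, C3 and C4 form the stretch of the ring that reacts, with C7 and C4 at its two ends. The alkene partner is a five-carbon chain with a double bond at each end and one methylene group between them. Only one of those double bonds takes part: C1-C9, where C9 is the terminal methylene carbon and C1 carries one hydrogen and the allyl group. The other double bond remains untouched. C1-C9 drops to a single bond. In the pyrone, C7-C6 and C3-C4 each drop to a single bond, and C6-C3 rises to a double bond. The product holds a new six-membered carbon ring, made of C7, C1, C9, C4, C3 and C6, and the lactone link of carbonyl and oxygen now bridges C7 and C4. C7 is a quaternary carbon bearing the ester group, and C4 bears the ring oxygen and one hydrogen.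

Both barriers are electronic energies in the gas phase, counted from the separated molecules, on geometries from B3LYP-D3(BJ)/def2-SVP. 12.6 kcal/mol at B3LYP-D3(BJ)/def2-SVP, 17.6 kcal/mol at B3LYP-D3(BJ)/def2-TZVP: this step's barrier moves by +5.0 kcal/mol between the two. Among the 31 steps of its class computed alike the median move is +4.9 kcal/mol; between +4.1 kcal/mol and +6.2 kcal/mol lie eight of ten: this step lies inside that span. What to allow for on a next step of this class computed alike: 1.3 kcal/mol around the barrier at B3LYP-D3(BJ)/def2-SVP with the class's median added, as in eight of ten or more of these steps. On this step itself 12.6 kcal/mol with the median added gives 17.5 kcal/mol, 0.1 kcal/mol from the 17.6 kcal/mol at B3LYP-D3(BJ)/def2-TZVP: within that allowance.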